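Good morning, everyone; keep the labels in view as you read today's step: `F/[CH:4]=[CH:9]/[CH:6]=[CH2:8].c1cc(C[CH:5]=[O:7])ccn1>>F[C@H:4]1[CH:9]=[CH:6][CH2:8][C@H:5](Cc2ccncc2)[O:7]1`. Which bonds have to be made? Two bonds form: C8-C5 joins the methylene end of the diene to the aldehyde carbon, and C4-O7 joins the fluorine-bearing carbon to the aldehyde oxygen. What happens to the bonds already drawn? C5-O7 drops to a single bond, C9-C4 drops to a single bond, C8-C6 drops to a single bond, and C6-C9 rises to a double bond. The step drawn here, read from left to right, is a hetero-Diels-Alder reaction of a diene with a heterodienophile.

Now look at the product. Its six-membered ring holds O7 and the carbons C4, C9, C6, C8 and C5. Fluorine stays on C4, and C5 carries the methylene link to the pyridine ring. At the transition state the reacting atoms form a ring of six atoms, and that transition state is exo.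

So what is open? How high is the saddle point above the starting molecules? Does one saddle point carry one number, or several? And where does the path end?

Let us fix our terms before we quote any energy: what follows is electronic energy at ωB97M-V/def2-TZVP on geometries from B3LYP-D3(BJ)/def2-SVP in the gas phase, with each barrier counted from the separated molecules, wherever nothing else is named. For this saddle point you get a 20.5 kcal/mol barrier at ωB97M-V/def2-TZVP//B3LYP-D3(BJ)/def2-SVP in the gas phase, in electronic energy, above the separated molecules.

Next, keep the geometries and swap the method used for the energy. What do you find when you set the methods side by side? The barrier in electronic energy above the separated molecules in the gas phase, always with the saddle point and the minima on both sides as optimised at B3LYP-D3(BJ)/def2-SVP, comes to 14.8 kcal/mol at B3LYP-D3(BJ)/def2-SVP, 23.0 kcal/mol at B3LYP/6-31G(d), 15.9 kcal/mol at PBE0-D3(BJ)/def2-TZVP, 21.7 kcal/mol at ωB97X-D/def2-TZVP and 20.5 kcal/mol at ωB97M-V/def2-TZVP.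

How does each shift look against the method that produced the geometries? Take one case. With B3LYP-D3(BJ)/def2-SVP as the reference, B3LYP/6-31G(d)//B3LYP-D3(BJ)/def2-SVP gives a barrier, counted from the separated molecules, that is 8.2 kcal/mol higher, in electronic energy in the gas phase. Now take a second case. With B3LYP-D3(BJ)/def2-SVP as the reference, ωB97X-D/def2-TZVP//B3LYP-D3(BJ)/def2-SVP gives a barrier, counted from the separated molecules, that is 6.9 kcal/mol higher, in electronic energy in the gas phase.

Where does the step lead, then? The path has a reaction energy of -31.7 kcal/mol at B3LYP-D3(BJ)/def2-SVP in the gas phase, in electronic energy, between the minima at the two ends of the path. It also has a reaction energy of -35.1 kcal/mol at ωB97M-V/def2-TZVP//B3LYP-D3(BJ)/def2-SVP in the gas phase, in electronic energy, between the minima at the two ends of the path.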